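`N[O:3][C:5](=[O:7])[C:1](N)=O`

The reactant holds two adjacent carbonyl carbons, C5 and C1. C5 carries O7 as its carbonyl oxygen and is single-bonded to O3, and O3 in turn bears an amino group. C1 is bonded directly to C5 and carries an amino group and a carbonyl oxygen of its own. The step is `N[O:3][C:5](=[O:7])[C:1](N)=O>>[O+:7]#[C-:5].N[O:3][C:1](N)=O`. C5 and O7 leave as carbon monoxide, `[C-:5]#[O+:7]`, and O3 ends up on C1 in `N[O:3][C:1](N)=O`, where C1 keeps its amino group and its carbonyl oxygen. One bond forms, C1-O3, and two break, C5-C1 and C5-O3. At the saddle point, three of the four labelled atoms form a ring, and a bond that changes lies outside it.

The saddle point and the minima on both sides were optimised at B3LYP-D3(BJ)/def2-SVP in the gas phase. Every other level here is a single point on those structures. How high is the barrier, what does each level give for it, and how far does each differ from the level of the geometry? What follows is electronic energy at B3LYP-D3(BJ)/def2-SVP in the gas phase wherever nothing else is named, with each barrier counted from the minimum at the reactant end of the path.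

The calculation finds a barrier in electronic energy above the minimum at the reactant end of the path at B3LYP-D3(BJ)/def2-SVP in the gas phase that comes to 56.7 kcal/mol. The first single point returns a barrier in electronic energy above the minimum at the reactant end of the path at B3LYP/def2-SVP//B3LYP-D3(BJ)/def2-SVP in the gas phase that comes to 56.9 kcal/mol. The second brings a barrier in electronic energy above the minimum at the reactant end of the path at M06-2X/def2-TZVP//B3LYP-D3(BJ)/def2-SVP in the gas phase that comes to 56.5 kcal/mol. The third yields a barrier in electronic energy above the minimum at the reactant end of the path at ωB97M-V/def2-TZVP//B3LYP-D3(BJ)/def2-SVP in the gas phase that comes to 54.9 kcal/mol.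

How do the two ends of the path stand against each other? The optimised structures have a reaction energy of 1.2 kcal/mol in electronic energy between the minima at the two ends of the path at B3LYP-D3(BJ)/def2-SVP in the gas phase. The first single point returns a reaction energy of 0.2 kcal/mol in electronic energy between the minima at the two ends of the path at B3LYP/def2-SVP//B3LYP-D3(BJ)/def2-SVP in the gas phase. The second brings a reaction energy of -6.6 kcal/mol in electronic energy between the minima at the two ends of the path at M06-2X/def2-TZVP//B3LYP-D3(BJ)/def2-SVP in the gas phase. The third yields a reaction energy of -6.7 kcal/mol in electronic energy between the minima at the two ends of the path at ωB97M-V/def2-TZVP//B3LYP-D3(BJ)/def2-SVP in the gas phase.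

What remains is the size of each shift in the barrier. For the dispersion term, at B3LYP-D3(BJ)/def2-SVP, in electronic energy, the D3(BJ) dispersion term moves the barrier, counted from the minimum at the reactant end of the path, by 0.2 kcal/mol, which counts as about the same. Turning to the second single point, going from B3LYP-D3(BJ)/def2-SVP to M06-2X/def2-TZVP//B3LYP-D3(BJ)/def2-SVP, in electronic energy in the gas phase, moves the barrier, counted from the minimum at the reactant end of the path, by 0.2 kcal/mol, which counts as about the same. For the third, going from B3LYP-D3(BJ)/def2-SVP to ωB97M-V/def2-TZVP//B3LYP-D3(BJ)/def2-SVP, in electronic energy in the gas phase, lowers the barrier, counted from the minimum at the reactant end of the path, by 1.8 kcal/mol.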